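Nothing is taken on trust here, so start with what the drawing itself can show: `FC(F)(F)[C:9]#[N+:5][O-:6].C1CC[C:2](=[O:8])C1>>FC(F)(F)[C:9]1=[N:5][O:6][C:2]2(CCCC2)[O:8]1`. On the left, C9 carries the trifluoromethyl group and a triple bond to N5. N5 bears a formal positive charge and is joined to O6, which bears a formal negative charge. The second partner is a carbocycle of five carbon atoms. Its carbonyl carbon C2 has two ring methylene groups as neighbours and a double bond to O8. Two bonds form, C9-O8 and O6-C2, while C9-N5 drops to a double bond and O8-C2 drops to a single bond. The new ring holds C9, N5, O6, C2 and O8, and C2 then belongs to both rings. The step drawn here, read from left to right, is a 1,3-dipolar cycloaddition of a nitrile oxide to a carbonyl group.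

The drawing ends there. What has to be known next? How high is the saddle point of this step, counted from where, and does the figure stay put when the method changes? A barrier means nothing until its terms are fixed: unless something else is named, an energy here is an electronic energy at ωB97M-V/def2-TZVP on geometries from B3LYP-D3(BJ)/def2-SVP in the gas phase and a barrier is counted from the separated molecules. On those terms the step carries a 14.3 kcal/mol barrier above the separated molecules, in electronic energy at ωB97M-V/def2-TZVP//B3LYP-D3(BJ)/def2-SVP in the gas phase.

Is the separated pair the right place to start counting? The two partners form a complex at the reactant end of the path, and that minimum is a starting point of its own. The same saddle point stands at a 19.9 kcal/mol barrier above the complex of the two partners, in electronic energy at ωB97M-V/def2-TZVP//B3LYP-D3(BJ)/def2-SVP in the gas phase. How far apart do the two zeros lie at the level of the geometries? Counted from the complex of the two partners the barrier in electronic energy at B3LYP-D3(BJ)/def2-SVP in the gas phase is 7.8 kcal/mol higher than counted from the separated molecules. One caution: in a basis of this size each partner borrows the other's basis functions once the two are close, which lowers the complex and the transition state by a few kcal/mol against the separated molecules (basis-set superposition).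

Now hold the zero at the separated molecules and the structures as they are, and change the method alone. What does each one give? In the calculation, the barrier in electronic energy above the separated molecules in the gas phase, always with the saddle point and the minima on both sides as optimised at B3LYP-D3(BJ)/def2-SVP, comes to 11.7 kcal/mol at B3LYP-D3(BJ)/def2-SVP, 13.6 kcal/mol at M06-2X/6-31G(d), 15.0 kcal/mol at PBE0-D3(BJ)/def2-TZVP, 18.1 kcal/mol at ωB97X-D/def2-TZVP and 14.3 kcal/mol at ωB97M-V/def2-TZVP. How far does each stand from the level that made the geometries? Set against B3LYP-D3(BJ)/def2-SVP, M06-2X/6-31G(d)//B3LYP-D3(BJ)/def2-SVP raises the barrier, counted from the separated molecules, by 1.9 kcal/mol; both barriers are in electronic energy in the gas phase. Next, set against B3LYP-D3(BJ)/def2-SVP, PBE0-D3(BJ)/def2-TZVP//B3LYP-D3(BJ)/def2-SVP raises the barrier, counted from the separated molecules, by 3.3 kcal/mol; both barriers are in electronic energy in the gas phase. The third comparison runs the same way: set against B3LYP-D3(BJ)/def2-SVP, ωB97X-D/def2-TZVP//B3LYP-D3(BJ)/def2-SVP raises the barrier, counted from the separated molecules, by 6.4 kcal/mol; both barriers are in electronic energy in the gas phase.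

One question remains: where does the step lead, once both new bonds stand? The step has a reaction energy of -25.3 kcal/mol between the minima at the two ends of the path, in electronic energy at B3LYP-D3(BJ)/def2-SVP in the gas phase. It also has a reaction energy of -35.6 kcal/mol between the minima at the two ends of the path, in electronic energy at ωB97M-V/def2-TZVP//B3LYP-D3(BJ)/def2-SVP in the gas phase.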